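I start from the structures alone. The forecaster pictured a linear three-atom dipole adding across a carbon-carbon double bond. I read the drawings next. Partner A is `[CH:8]#[N+:5][NH-:3]`, which bears N3, N5 and C8, and partner B is `[CH2:6]=[CH:1]C(=O)OC`, which bears C1 and C6. Partner A is a chain of three heavy atoms, C8, N5 and N3, with a formal positive charge on N5 and a formal negative charge on N3. Partner B has a double bond between C1 and C6. C1 carries the ester group, and C6 is the terminal methylene carbon. I fix the connections. C8-C6 forms. N3-C1 forms. C6-C1 drops to a single bond, and C8-N5 drops to a double bond. That closes a ring of five atoms: C1, N3, N5, C8 and C6.

Now the forecast, step by step. The forecaster reasoned that C8 would be the nucleophilic end of partner A. It expected C6 to be the electrophilic site of partner B, since the ester group should withdraw density through conjugation. The forecaster expected the filled orbital of partner A to meet the empty orbital of partner B mainly across C8 and C6. It concluded that C8-C6 would be the bond with the shorter distance at the transition state. It expected N3-C1 to trail, since C1 would carry the ester group and would be less electrophilic. It guessed a separate distance for each of the two bonds. The forecaster reasoned that such a dipole would react readily with an electron-poor alkene. It guessed a value for the barrier above the complex from that reactivity. The forecaster expected long forming bonds and a strongly exothermic ring closure, and it concluded that the transition state should be early.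

I turn to the calculation now. Along the path the bonds change in one stage. Frontier orbitals come before any distance. Partner A has the HOMO of partner A at -6.5 eV at B3LYP-D3(BJ)/def2-SVP and the LUMO of partner A at -0.7 eV at B3LYP-D3(BJ)/def2-SVP. Partner B has the HOMO of partner B at -7.6 eV at B3LYP-D3(BJ)/def2-SVP and the LUMO of partner B at -1.4 eV at B3LYP-D3(BJ)/def2-SVP. The gap from the HOMO of partner A to the LUMO of partner B at B3LYP-D3(BJ)/def2-SVP, 5.1 eV, is smaller than the gap from the HOMO of partner B to the LUMO of partner A at B3LYP-D3(BJ)/def2-SVP, 6.9 eV.

Next, the geometry. The optimised saddle point has a C8-C6 distance of 2.26 Å at the transition state; the forecast of 2.20 Å for C8-C6 came out 0.06 Å too short, which counts as a hit. At the other end of partner A I find an N3-C1 distance of 2.52 Å. The forecast of 2.52 Å for N3-C1 came out exactly right, which counts as a hit. The finished ring has a C8-C6 distance of 1.51 Å at the product end of the path and an N3-C1 distance of 1.48 Å.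

How far have the bonds come? I need a measure. By bond order is meant the Wiberg bond order in the IAO basis, by charge the IAO charge, at B3LYP-D3(BJ)/def2-SVP. The saddle point has C8-C6 with a bond order of 0.28 at the transition state and N3-C1 with a bond order of 0.17. The other three bonds of the ring come to C8-N5 with a bond order of 2.13, C6-C1 with a bond order of 1.65 and N5-N3 with a bond order of 1.51. Charge moves between the two molecules as well. Partner A has given up 0.09 e of charge at the transition state, and partner B has taken up 0.09 e of charge at the transition state. C8-C6 has covered 28% of the way to its product bond order at the transition state, and N3-C1 has covered 18% of the way to its product bond order. On average the two forming bonds stand at 23% of their change in bond order. The same structure has a synchronicity of 0.78 at the transition state. The blind forecast that the transition state would be early holds: this is an early transition state.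

Energy remains. The level is ωB97M-V/def2-TZVP//B3LYP-D3(BJ)/def2-SVP in the gas phase and the energies are given in electronic energy, unless something else is named; a barrier is counted from the complex of the two partners. The whole step comes with a reaction energy in electronic energy between the minima at the two ends of the path at ωB97M-V/def2-TZVP//B3LYP-D3(BJ)/def2-SVP in the gas phase that comes to -61.6 kcal/mol. The climb is the final number. On the geometries optimised at B3LYP-D3(BJ)/def2-SVP, the saddle point's and those of the minima on both sides, the barrier in electronic energy above the complex of the two partners in the gas phase comes to 6.7 kcal/mol at B3LYP-D3(BJ)/def2-SVP, 6.4 kcal/mol at M06-2X/6-31G(d), 5.5 kcal/mol at PBE0-D3(BJ)/def2-SVP, 8.6 kcal/mol at ωB97X-D/def2-SVP and 7.4 kcal/mol at ωB97M-V/def2-TZVP. The blind forecast of 8.0 kcal/mol for the barrier in electronic energy above the complex of the two partners at ωB97M-V/def2-TZVP//B3LYP-D3(BJ)/def2-SVP in the gas phase came out 0.6 kcal/mol too high, which counts as a hit.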